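`[CH2:6]=[NH+:1][CH2-:9].CCC[CH:2]=[CH2:5]`

The ring in which the bonds change has five atoms: C6, N1 and C9 of one partner, C2 and C5 of the other. As drawn, the step is `[CH2:6]=[NH+:1][CH2-:9].CCC[CH:2]=[CH2:5]>>CCC[C@H:2]1[CH2:9][NH:1][CH2:6][CH2:5]1`. The step drawn here, read from left to right, is a 1,3-dipolar cycloaddition of an azomethine ylide to an alkene.

In `[CH2:6]=[NH+:1][CH2-:9]`, N1 stands between C6 and C9: it is double-bonded to C6, singly bonded to C9 and bears the positive formal charge, while C9 bears the negative one. In `[CH2:5]=[CH:2]CCC`, C2 carries the propyl group and one hydrogen and is double-bonded to C5, a methylene end.

Two bonds form, C6-C5 and C9-C2. C6-N1 drops to a single bond, as does C5-C2. The drawn product `CCC[C@@H:2]1[CH2:5][CH2:6][NH:1][CH2:9]1` is a ring of five atoms, read round as C2, C9, N1, C6, C5, with the propyl group on C2 and a neutral N1. C2 and C5 are neighbours in the alkene and stay neighbours in the ring, and N1 keeps both C6 and C9. N1 carries one hydrogen on both sides of the arrow. The calculation follows the exo transition state, with propyl as the reference group.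

Two conventions come in here. From here on, unless the sentence names something else, read every energy as electronic energy at B3LYP-D3(BJ)/def2-SVP in the gas phase and every barrier as measured from the complex of the two partners. Throughout, the bond orders are of Wiberg's kind, in the IAO basis and the charges are IAO charges.

With these atoms in view, where on the path does the transition state lie? 32% of the stretch of the path in which the bonds change lies before the transition state. The atoms to read at that place are C5 and C6, with C2 and C9 beside them. 32% into the stretch of the path in which the bonds change, the electronic energy at B3LYP-D3(BJ)/def2-SVP in the gas phase stands at 2.5 kcal/mol above the complex of the two partners; C6-C5 is 2.48 Å long (bond order 0.25), C9-C2 is 2.50 Å long (0.24).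

How high is the climb to that point? The calculation gives a barrier that comes to 2.5 kcal/mol in electronic energy above the complex of the two partners at B3LYP-D3(BJ)/def2-SVP in the gas phase. Beside it stands a barrier that comes to 3.7 kcal/mol in electronic energy above the complex of the two partners at ωB97M-V/def2-TZVP//B3LYP-D3(BJ)/def2-SVP in the gas phase.

How far have C6-C5 and C9-C2 come in bond order at the transition state? The two forming bonds have made 22% of their change in bond order at the transition state, on average: by that measure (under 40% early, over 60% late) it is early; where it lies on the way, in per cent of the stretch, is another measure. The path has a single stage.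

Where do C6-C5 and C9-C2 stand near the close of the stretch in which the bonds change? 98% into the stretch of the path in which the bonds change, the electronic energy at B3LYP-D3(BJ)/def2-SVP in the gas phase stands at 49.4 kcal/mol below the complex of the two partners; C6-C5 is 1.68 Å long (bond order 0.95), C9-C2 is 1.75 Å long (0.91). At 98% of that stretch the path is not yet at its end: the energy there lies 12.6 kcal/mol above the minimum at the product end of the path. The step comes with a reaction energy of -62.0 kcal/mol in electronic energy between the minima at the two ends of the path at B3LYP-D3(BJ)/def2-SVP in the gas phase.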